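`CCC[C:1]#[N+:9][S-:8].[CH2:6]=[O:4]`

Two bonds have to be made, C1-O4 and S8-C6, and the reaction as drawn is `CCC[C:1]#[N+:9][S-:8].[CH2:6]=[O:4]>>CCC[C:1]1=[N:9][S:8][CH2:6][O:4]1`. C1-N9 is drawn triple in `CCCC#[N+][S-]` and drops to a double bond in the ring. O4-C6 is drawn double in `C=O` and drops to a single bond. No atom is lost: every atom of both partners stays in `CCCC1=NSCO1`.

Now the partners, atom by atom. In `CCC[C:1]#[N+:9][S-:8]` a propyl chain stands on C1, C1 is joined to N9, and N9 is joined to S8. N9 carries the formal positive charge and S8 the formal negative one. The chain C1, N9, S8 has two ends, C1 and S8, and these are the atoms that take up the new bonds. The other partner has C6, with its two hydrogens, joined to O4 by a double bond. O4 goes to C1 and C6 goes to S8, so a ring closes through C1, N9, S8, C6 and O4. The drawn product holds a five-membered ring. In that ring C1 stands between O4 and N9, and S8 stands between N9 and C6.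

The step drawn here, read from left to right, is a 1,3-dipolar cycloaddition of a nitrile sulfide to a carbonyl group.

The drawn structures say which atoms meet; they carry no energy and no position of the transition state. The level is B3LYP-D3(BJ)/def2-SVP in the gas phase, the energies are given in electronic energy and a barrier is counted from the complex of the two partners, unless something else is named. For the bonds, bond orders are Wiberg bond orders in the IAO basis.

Where does the transition state lie? 46% of the stretch of the path in which the bonds change lies before the transition state. The atoms to watch there are C1 and O4, and S8 and C6: 46% of the way along the stretch of the path in which the bonds change, the electronic energy at B3LYP-D3(BJ)/def2-SVP in the gas phase lies 7.7 kcal/mol above the complex of the two partners; C1-O4 measures 2.00 Å (bond order 0.28), S8-C6 measures 2.48 Å (0.42).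

How high is the barrier? The climb comes out as a 7.7 kcal/mol barrier above the complex of the two partners, in electronic energy at B3LYP-D3(BJ)/def2-SVP in the gas phase. Right beside it stands an 8.1 kcal/mol barrier above the complex of the two partners, in electronic energy at ωB97M-V/def2-TZVP//B3LYP-D3(BJ)/def2-SVP in the gas phase.

How far have the bond changes come at the transition state? Judged by how far the bond changes have come at the transition state, 33% on average (under 40% early, over 60% late), the transition state is early; the per cent of the stretch says where it lies on the way, which is another measure. Along the path the bonds change in one stage.

What do C1-O4 and S8-C6 measure at a point beyond the transition state? 74% of the way along the stretch of the path in which the bonds change, the electronic energy at B3LYP-D3(BJ)/def2-SVP in the gas phase lies 2.7 kcal/mol below the complex of the two partners; C1-O4 measures 1.65 Å (bond order 0.70), S8-C6 measures 2.28 Å (0.73). The path goes on beyond the point at 74% of that stretch: the energy there is still 24.6 kcal/mol above the minimum at the product end of the path. The calculation gives a -27.3 kcal/mol reaction energy between the minima at the two ends of the path, in electronic energy at B3LYP-D3(BJ)/def2-SVP in the gas phase. For steps much like this one the more reliable ωB97M-V/def2-TZVP puts the reaction energy about 10 kcal/mol lower than B3LYP-D3(BJ)/def2-SVP does, which would make it about -37 kcal/mol for this step.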